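The forecaster saw the structures, the bonds that change, the level and the medium. It saw no number of the calculation. I start from the same place. Here is the step as drawn: `CO/[CH:7]=[CH:1]/[CH:9]=[CH2:2].O=C[C:4](Cl)=[CH2:3]>>CO[C@H:7]1[CH:1]=[CH:9][CH2:2][CH2:3][C@:4]1(Cl)C=O`.

The step drawn here, read from left to right, is a Diels-Alder reaction.

Partner A is `[CH2:2]=[CH:9]/[CH:1]=[CH:7]/OC`, which bears C1, C2, C7 and C9, and partner B is `[CH2:3]=[C:4](Cl)C=O`, which bears C3 and C4.

I read the labels one by one. C7 carries the methoxy group and stands at one end of the four-carbon chain of partner A. C2 is the methylene end of that chain. C4 carries chlorine and the formyl group. C3 is the methylene end of the double bond C3-C4 in partner B. Two bonds must form: C2-C3 and C7-C4. C2-C9, C1-C7 and C3-C4 each drop to a single bond. C9-C1 rises to a double bond. A six-membered ring closes through C7, C1, C9, C2, C3 and C4.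

That much is plain from the drawing. How long are the new bonds at the saddle point? How high is the climb? I take the forecaster's reasoning in order.

The forecaster reasoned that the methoxy group on C7 would push density into partner A and concentrate it at C2. It reasoned that the chlorine and the aldehyde on C4 would pull density out of partner B and leave C3 the poorest site. The forecaster concluded that the partners should match as a donor and an acceptor, with the stronger interaction between C2 and C3. The forecaster expected a clearly asynchronous transition state. It judged that C2-C3 should be the advanced bond because it would join the two unsubstituted termini. It reasoned that C7-C4 should lag considerably because C7 and C4 both carried substituents. The forecaster thought the push and pull between the partners should keep the barrier down. It concluded that a long lagging bond and a partly formed leading bond should leave a geometry closer to the separated molecules than to the ring product. It concluded that the transition state should be early.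

That is the forecast. Now I go to the calculation, one item at a time. I begin with the bond between the two methylene ends.

The optimised structure has C2-C3 measuring 2.00 Å at the transition state. The forecast of 2.08 Å for C2-C3 turned out 0.08 Å too long, which counts as a hit.

I move on to the bond between the two substituted carbons. Here the structure shows C7-C4 measuring 2.81 Å. The forecast of 2.65 Å for C7-C4 turned out 0.16 Å too short.

For scale, I want the finished ring. It has C2-C3 measuring 1.53 Å at the product end of the path, with C7-C4 measuring 1.55 Å.

Lengths are settled. Now the bonds themselves: by bond order is meant the Wiberg bond order in the IAO basis, by charge the IAO charge, at B3LYP-D3(BJ)/def2-SVP. The bond order of C2-C3 at the transition state, 0.49, is larger than that of C7-C4, 0.12. Along partner A I read a bond order of 1.42 for C2-C9 at the transition state, a bond order of 1.35 for C9-C1 and a bond order of 1.49 for C1-C7. In partner B I read a bond order of 1.40 for C3-C4.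

Next I want the share of the change already made. C2-C3 stands at 49% of its change in bond order, and C7-C4 stands at 13% of its change in bond order. The two forming bonds have made 31% of their change in bond order on average. The blind forecast that the transition state would be early holds: the transition state is early.

How many stages does the path have? The path has a single stage.

What has crossed between the partners by the saddle point? Partner A has given up 0.25 e of charge at the transition state, and partner B has taken up 0.25 e of charge at the transition state.

Energy comes last. Here the level is ωB97M-V/def2-TZVP//B3LYP-D3(BJ)/def2-SVP in the gas phase, energies are told in electronic energy and a barrier is measured from the separated molecules, save where something else is named. This step's numbers are for its exo transition state, which lies above the endo one.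

Bending each partner into its saddle-point shape has a price. The electronic distortion energy of partner A at B3LYP-D3(BJ)/def2-SVP in the gas phase, 14.3 kcal/mol, is larger than that of partner B, 10.7 kcal/mol. The distorted pair then meets, and the calculation reports an electronic interaction energy of -19.3 kcal/mol between the two distorted partners at the transition state at B3LYP-D3(BJ)/def2-SVP in the gas phase.

The step from end to end needs its own number. Across it stands a reaction energy that comes to -41.5 kcal/mol between the separate, relaxed molecules of the two sides, in electronic energy at ωB97M-V/def2-TZVP//B3LYP-D3(BJ)/def2-SVP in the gas phase.

Two barriers remain. The geometry's own method gives a barrier of 5.6 kcal/mol above the separated molecules, in electronic energy at B3LYP-D3(BJ)/def2-SVP in the gas phase. The last number is a barrier of 14.0 kcal/mol above the separated molecules, in electronic energy at ωB97M-V/def2-TZVP//B3LYP-D3(BJ)/def2-SVP in the gas phase. The blind forecast of 14.0 kcal/mol for the barrier in electronic energy above the separated molecules at ωB97M-V/def2-TZVP//B3LYP-D3(BJ)/def2-SVP in the gas phase turned out exactly right, which counts as a hit.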